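The bonds to be made in `Fc1ccccc1[C:2]#[N+:7][S-:9].C1CC1[C:6]#[CH:8]>>Fc1ccccc1-[c:2]1[n:7][s:9][c:6](C2CC2)[cH:8]1` are C2-C8 and S9-C6, and none of the bonds present is to be broken outright. C2-N7 and C8-C6 stay in place, each of them a triple bond in its reactant and a bond of the new ring in the product. One reactant, `Fc1ccccc1[C:2]#[N+:7][S-:9]`, is a nitrile sulfide: C2 is triply bonded to N7, N7 carries the formal positive charge and is singly bonded to S9, and S9 carries the formal negative charge. The other reactant, `C1CC1[C:6]#[CH:8]`, is an alkyne whose triply bonded carbons are C6 and C8: C6 carries a cyclopropyl group, and C8 carries a hydrogen atom and is the terminal carbon. The product, `Fc1ccccc1-c1cc(C2CC2)sn1`, is an isothiazole, a five-membered ring that holds a nitrogen atom and a sulfur atom side by side. As drawn, from left to right, this step is a 1,3-dipolar cycloaddition of a nitrile sulfide to an alkyne.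

The chain C2, N7, S9 of the nitrile sulfide and the pair C6, C8 of the alkyne make up the new ring. Walking around it in the product, N7 is bonded to S9, S9 to C6, C6 to C8, C8 to C2, and C2 back to N7. As drawn, the carbon end of the nitrile sulfide meets the terminal alkyne carbon, and the sulfur end meets the alkyne carbon that bears the cyclopropyl group. C2-C8 therefore joins the carbon bearing the aryl group to the carbon bearing hydrogen, and S9-C6 joins a sulfur atom with no substituent to the carbon bearing the cyclopropyl group. The aryl group on C2 is a phenyl ring with a fluorine atom on the ring carbon next to the point of attachment. Every group stays where it stands: C2 keeps the fluorinated phenyl ring, C6 keeps the cyclopropyl group, and C8 keeps its hydrogen atom and is the one ring atom of the product that bears hydrogen. N7 and S9 carry no substituent in the reactant or in the product, and the drawn product shows no formal charge on either atom.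

Energies are electronic, at B3LYP-D3(BJ)/def2-SVP in the gas phase, counted from the complex of the two partners; how far a bond has come means the share made of its change in Wiberg bond order between the path's two ends. The barrier comes to 16.2 kcal/mol, the reaction energy to -68.9 kcal/mol. The saddle point in numbers: C2-C8 2.24 Å (bond order 0.26) and S9-C6 2.85 Å (bond order 0.19). There the two forming bonds have come 18% of their way on the mean; in its class, 205 steps computed alike, the median is 18% and eight of ten lie between 16% and 20%: this step lies inside that span. Halved at the median of their reaction energies, -75.4 kcal/mol, these steps show a median of 17% at the saddle points of the more downhill half and of 19% in the other half: in this class the bonds have come less far at the saddle points of the more downhill steps; this step is of the less downhill half. Its class beside two others computed alike, in the order of their median reaction energies; each gives that median and the median of how far the bonds have come at the saddle points: this step's class, 205 steps: -75.4 kcal/mol, 18%; a [3,3]-sigmatropic rearrangement of an allylic cyanate or thiocyanate to an isocyanate or isothiocyanate, 162 steps: -29.8 kcal/mol, 38%; a Cope rearrangement, 509 steps: -2.0 kcal/mol, 49%. On a next step of this step's class allow for 2 points to either side of the class's median: eight of ten or more of its steps lie within that; less far the more downhill that next step is. On the same geometries the more reliable ωB97M-V/def2-TZVP gives this step a reaction energy of -77.7 kcal/mol. At ωB97M-V/def2-TZVP the median reaction energy for this step's class would be about -83 kcal/mol in place of -75.4 kcal/mol.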